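`C/[N:6]=[CH:2]/[C:9](C1CCC1)=[C:5](C)[CH3:7]>>C[NH:6]/[CH:2]=[C:9](/C1CCC1)[C:5](C)=[CH2:7]`

`CC(C)[C:9](/[CH:2]=[N:6]/C)=[C:5](C)[CH3:7]>>CC(C)/[C:9](=[CH:2]/[NH:6]C)[C:5](C)=[CH2:7]`

One class holds both reactions shown: taken from left to right as drawn, either one is a [1,5] sigmatropic shift of hydrogen from a methyl group, cis to the imine carbon and facing the lone pair of nitrogen, to the nitrogen of a 1-azadiene, giving a dienamine.

The cyclobutyl member and the isopropyl member share one reacting chain of N6, C2, C9, C5 and C7, with a methyl group on N6 and another on C5. On the left-hand side of each reaction stands the azadiene: N6 is doubly bonded to C2, C2 singly bonded to C9, and C9 doubly bonded to C5, while C7 is a methyl carbon that carries H7. On the right-hand side stands the dienamine, in which N6 carries the former H7 and C7 is a methylene end. The H7-N6 bond forms and the H7-C7 bond breaks. C2-N6 drops to a single bond, C9-C2 rises to a double bond, C5-C9 drops to a single bond, and C7-C5 rises to a double bond. The one group that is changed stands on C9: the cyclobutyl member carries a ring of four carbons there, joined through one ring carbon, and the isopropyl member carries two methyl groups on a central carbon, joined through that carbon. On both sides this group is bonded directly to C9, an atom whose bonds change. C2 and C5 are the neighbours of C9, and N6 and C7 stand two bonds from it.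

In the solvent model no structure is relaxed again: reactants and products stand as optimised in the gas phase; either member's reaction energy is a difference between the reactant and the product, each at its lowest located minimum: right-hand side less left-hand side; lower means further towards the negative; at 1.0 kcal/mol or less apart, two reaction energies are too close to call; neither the kind of energy nor the level changes: each number is an electronic reaction energy at B3LYP-D3(BJ)/def2-SVP.

The reaction energies in the gas phase are 1.5 kcal/mol (the cyclobutyl member) and 2.7 kcal/mol (the isopropyl member): a difference of 1.2 kcal/mol, and the cyclobutyl member lies lower.

In a conductor-like polarizable continuum model of toluene the cyclobutyl member shows a reaction energy of 1.2 kcal/mol, the isopropyl member one of 2.4 kcal/mol: a difference of 1.2 kcal/mol, and the cyclobutyl member lies lower.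

Subtracting the cyclobutyl member's reaction energy from the isopropyl member's gives the energy of a formal exchange: the isopropyl member's reaction forwards, the cyclobutyl member's backwards.

The shifts from the gas phase to the conductor-like model of toluene are -0.3 kcal/mol (the cyclobutyl member) and -0.3 kcal/mol (the isopropyl member): the difference stays at +1.2 kcal/mol, the same to the tenth.

In this class, where 146 pairs of 120 reactions are counted, the median shift of a reaction energy is 0.4 kcal/mol in size, the median change of a difference 0.5 kcal/mol; eight in ten differences change by 0.9 kcal/mol or less; for the 95 pairs that can be ranked in the gas phase, the ranking in the conductor-like model of toluene is the same in 87, reversed in none and too close to call in 8; the pairs counted for the class include this pair.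

If a pair is a new one of this class, the difference in the gas phase is kept as the estimate in the conductor-like model of toluene, with 0.9 kcal/mol either way covering eight cases out of ten; the ranking is kept in 87 of 95 ranked pairs; in this class one reaction energy alone shifts no more than a difference changes: 0.4 kcal/mol against 0.5 kcal/mol in the median; whether the continuum model is right in itself, these counts do not say.

The rule holds exactly here: the difference is the same to the tenth at both settings; the cyclobutyl member stays the lower member, in the gas phase and in the conductor-like model of toluene.

How often such an estimate holds was counted on some computed cases of the class; for further cases it may hold less often.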